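In `COC(=O)[C:1]1=[CH:4][C@@H:9]2[C@@H](c3ccoc3)C[C@H:3]1[O:2][C:7]2=O>>COC(=O)[C:1]1=[CH:3]C[C@H](c2ccoc2)[CH:9]=[CH:4]1.O=[C:7]=[O:2]`, C9-C7 breaks and C3-O2 breaks, and no two atoms that were apart get joined. The reactant holds a six-membered carbon ring with one carbon-carbon double bond. Going round it: C1, C4, C9, a carbon bearing a furan ring, a methylene carbon, C3, and back to C1. The double bond lies between C1 and C4. C1 carries a methyl ester group, and C4 carries one hydrogen. C3 and C9 each carry one hydrogen, and they are also linked outside the carbon ring through a cyclic ester: O2 sits on C3, C7 sits on C9, O2 and C7 are bonded to each other, and C7 carries a carbonyl oxygen. The furan-bearing carbon is a direct neighbour of C9, and the methylene carbon is a direct neighbour of C3.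

At the ring, C4-C1 drops to a single bond, while C9-C4 rises to a double bond and C1-C3 rises to a double bond. O2-C7 rises to a double bond, and C7 departs with O2 and the carbonyl oxygen as carbon dioxide. The other product is a cyclohexadiene.

A card (the numbers of one class's reactions, counted together) of this reaction's class rests on 57 reactions that we have computed ourselves; each is, as drawn, a retro-Diels-Alder loss of carbon dioxide from the bicyclic adduct of a 2-pyrone and an alkene; these reactions all start from the adduct of 2-pyrone, methyl 2-pyrone-3-carboxylate or methyl 2-pyrone-5-carboxylate, and a monosubstituted alkene. The setting: electronic energy, ωB97M-V/def2-TZVP//B3LYP-D3(BJ)/def2-SVP, the gas phase; a barrier is measured from the minimum at the reactant end of the path. On the card the middle eight tenths of the barriers run from 35.9 kcal/mol to 39.8 kcal/mol, around a median of 38.5 kcal/mol. The card checks itself: one member is left out and estimated by the median of the rest, and so each in turn; the mean miss is 1.1 kcal/mol, and 81% of the members are met within two kcal/mol. Estimated from the other members alone, this reaction's barrier is 38.5 kcal/mol. This reaction's own calculation finds a barrier of 38.0 kcal/mol. Held against the range that eight in ten of the card's barriers fill, this barrier lies inside it. 0.5 kcal/mol too high: so the estimate came out, a miss smaller than the card's mean error of 1.1 kcal/mol. At the saddle point, eight of ten of the card's reactions show C9-C7 at 1.79 Å to 1.84 Å; estimate 1.83 Å, calculation 1.81 Å; eight of ten of the card's reactions show C3-O2 at 2.12 Å to 2.19 Å; estimate 2.14 Å, calculation 2.17 Å.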